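Question: when the sulfur of `C[S-]` displaces dimethyl sulfide from the secondary carbon of `CC(C)[S+](C)C`, how high is the barrier, and what does the transition state look like?

The forecaster thought at once of a bimolecular substitution at a secondary carbon. As drawn, the whole reaction is `C[S-:7].C[CH:3](C)[S+:8](C)C>>C[S:7][CH:3](C)C.C[S:8]C`. S7 carries the formal negative charge and S8 the formal positive one. The S7-C3 bond forms and the C3-S8 bond breaks, and both products are neutral molecules.

On the barrier, the forecaster reasoned that an anionic sulfur and a leaving group that departs as a neutral molecule should be a well matched pair. It reasoned that the two methyl groups on the reacting carbon would make the displacement harder than at a methyl carbon. The forecaster argued that the polar medium would stabilise the separated ions, so that the cancelling of charge along the way should carry a penalty. It expected a further cost in free energy from bringing two free molecules into one transition state. From these points the forecaster concluded that the barrier would be neither tiny nor large.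

On the geometry, the forecaster reasoned that sulfur would be displacing sulfur in a reaction expected to release much free energy. It inferred that such a driving force should place the transition state early. The forming bond was therefore expected to be still long, and the breaking bond was expected to be stretched only somewhat beyond its length in the cation.

Now the calculation, beginning with the geometry. The names used from here on: partner A is `C[S-:7]`, which bears S7, and partner B is `C[CH:3](C)[S+:8](C)C`, which bears C3 and S8. In partner B the leaving group starts from a C3-S8 distance of 1.86 Å at the reactant end of the path. The optimised saddle point has a single imaginary frequency of 378i cm-1, and at it the nucleophile stands at an S7-C3 distance of 2.82 Å at the transition state. For this forming bond, the forecast of 2.60 Å for S7-C3 came out 0.22 Å too short. The bond to the leaving group shows a C3-S8 distance of 2.41 Å. The forecast of 2.22 Å for C3-S8 came out 0.19 Å too short.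

How far have the two bonds come at that point? A convention is needed to answer: by bond order is meant the Wiberg bond order in the IAO basis, by charge the IAO charge, at B3LYP-D3(BJ)/ma-def2-SVP (with p functions on hydrogen). The saddle point has S7-C3 with a bond order of 0.30 at the transition state and C3-S8 with a bond order of 0.43. Expressed as progress, S7-C3 has made 30% of its change in bond order, while C3-S8 has made 53% of its change in bond order. On average the two forming and breaking bonds stand at 41% of their change in bond order. As to the place of the saddle point along the reaction, the blind forecast that the transition state would be early does not hold: this is a central transition state.

The charges are read in pairs, reactant end beside saddle point. The attacking sulfur carries -0.84 e on S7 at the reactant end of the path and -0.65 e on S7 at the transition state. The leaving sulfur carries 0.69 e on S8 at the reactant end of the path and 0.33 e on S8 at the transition state.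

There remain the energies, and their convention comes with them: barriers are counted from the separated molecules; the geometries were optimised in that medium too; unless something else is named they are given in free energy (low modes after Grimme, 1 M), in a conductor-like polarizable continuum model of acetonitrile, at ωB97X-D/def2-TZVP//B3LYP-D3(BJ)/ma-def2-SVP (with p functions on hydrogen). Splitting the electronic barrier into the contributions of the two molecules, the 0.1 kcal/mol of electronic energy to distort partner A, the 20.2 kcal/mol of electronic energy to distort partner B and the electronic interaction energy of -9.8 kcal/mol between them add up to the barrier of 10.5 kcal/mol in electronic energy above the separated molecules at B3LYP-D3(BJ)/ma-def2-SVP (with p functions on hydrogen) in a conductor-like polarizable continuum model of acetonitrile. Across the whole reaction the computed balance is a reaction energy in free energy (low modes after Grimme, 1 M) between the separate, relaxed molecules of the two sides at ωB97X-D/def2-TZVP//B3LYP-D3(BJ)/ma-def2-SVP (with p functions on hydrogen) in a conductor-like polarizable continuum model of acetonitrile that comes to -31.5 kcal/mol. The climb to the saddle point comes out as a 24.4 kcal/mol barrier in free energy (low modes after Grimme, 1 M) above the separated molecules at ωB97X-D/def2-TZVP//B3LYP-D3(BJ)/ma-def2-SVP (with p functions on hydrogen) in a conductor-like polarizable continuum model of acetonitrile. Set against that value, the blind forecast of 15.0 kcal/mol for the barrier in free energy (low modes after Grimme, 1 M) above the separated molecules at ωB97X-D/def2-TZVP//B3LYP-D3(BJ)/ma-def2-SVP (with p functions on hydrogen) in a conductor-like polarizable continuum model of acetonitrile came out 9.4 kcal/mol too low.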